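Look at what has to happen in `Fc1ccc([N:9]=[N+:6]=[N-:4])cc1.O=[N+]([O-])[CH:8]=[CH2:2]>>O=[N+]([O-])[C@@H:8]1[N:4]=[N:6][N:9](c2ccc(F)cc2)[CH2:2]1`. Two new bonds form, N9-C2 and N4-C8, and C2-C8 and N6-N9 each drop to a single bond. Nothing on the drawing breaks outright. Which atoms are these? N9 is the azide nitrogen that carries the fluorophenyl ring, N4 is the terminal nitrogen at the other end of the azide, and N6 stands between them. C2 is the methylene end of the alkene, and C8 is the carbon that bears the nitro group. The nitro group and the fluorophenyl ring stay where they are. Now count round the ring of the product `O=[N+]([O-])[C@H]1CN(c2ccc(F)cc2)N=N1`: five atoms, three nitrogens and two carbons.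

The step drawn here, read from left to right, is a 1,3-dipolar cycloaddition of an azide to an alkene.

The saddle point of this step and the minima on both sides were optimised at B3LYP-D3(BJ)/def2-SVP. Every other level you meet today is a single point on those same geometries. So three questions are open. How far apart are the barriers from level to level? How high is the barrier at each level? And what is the reaction energy at each of them? The setting, unless another is named: electronic energy, B3LYP-D3(BJ)/def2-SVP, the gas phase, with a barrier measured from the separated molecules.

Take the shifts first, one level at a time, each counted from the level of the optimisation. What happens if you stay on the same basis set and take the neighbouring B3LYP level? Going from B3LYP-D3(BJ)/def2-SVP to B3LYP/def2-SVP//B3LYP-D3(BJ)/def2-SVP, in electronic energy in the gas phase, raises the barrier, counted from the separated molecules, by 7.1 kcal/mol. And if only the basis set is exchanged? Going from B3LYP-D3(BJ)/def2-SVP to B3LYP-D3(BJ)/6-31G(d)//B3LYP-D3(BJ)/def2-SVP, in electronic energy in the gas phase, lowers the barrier, counted from the separated molecules, by 1.7 kcal/mol. Now go back to the original basis set and take another functional: what then? Going from B3LYP-D3(BJ)/def2-SVP to PBE0-D3(BJ)/def2-SVP//B3LYP-D3(BJ)/def2-SVP, in electronic energy in the gas phase, moves the barrier, counted from the separated molecules, by 0.6 kcal/mol: the two values count as about the same. Two levels are left, each with a functional of its own and a basis set that the two of them share. What does the first of them do? Going from B3LYP-D3(BJ)/def2-SVP to ωB97M-V/def2-TZVP//B3LYP-D3(BJ)/def2-SVP, in electronic energy in the gas phase, raises the barrier, counted from the separated molecules, by 4.7 kcal/mol. And the second? Going from B3LYP-D3(BJ)/def2-SVP to ωB97X-D/def2-TZVP//B3LYP-D3(BJ)/def2-SVP, in electronic energy in the gas phase, raises the barrier, counted from the separated molecules, by 7.3 kcal/mol.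

With the shifts in hand, you can ask for the barriers themselves, in the same order of levels. Here they are for the one saddle point you have just been looking at: the barrier in electronic energy above the separated molecules in the gas phase, always with the saddle point and the minima on both sides as optimised at B3LYP-D3(BJ)/def2-SVP, comes to 10.1 kcal/mol at B3LYP-D3(BJ)/def2-SVP, 17.2 kcal/mol at B3LYP/def2-SVP, 8.4 kcal/mol at B3LYP-D3(BJ)/6-31G(d), 9.5 kcal/mol at PBE0-D3(BJ)/def2-SVP, 14.8 kcal/mol at ωB97M-V/def2-TZVP and 17.4 kcal/mol at ωB97X-D/def2-TZVP.

One question remains, and it concerns the two ends of the path, the separated molecules on the left and the relaxed product on the right. Go through the levels once more, in the same order. You begin with a -26.6 kcal/mol reaction energy between the separate, relaxed molecules of the two sides, in electronic energy at B3LYP-D3(BJ)/def2-SVP in the gas phase. Next in line come a -20.7 kcal/mol reaction energy between the separate, relaxed molecules of the two sides, in electronic energy at B3LYP/def2-SVP//B3LYP-D3(BJ)/def2-SVP in the gas phase and a -27.7 kcal/mol reaction energy between the separate, relaxed molecules of the two sides, in electronic energy at B3LYP-D3(BJ)/6-31G(d)//B3LYP-D3(BJ)/def2-SVP in the gas phase. The other functional on the original basis set brings a -34.4 kcal/mol reaction energy between the separate, relaxed molecules of the two sides, in electronic energy at PBE0-D3(BJ)/def2-SVP//B3LYP-D3(BJ)/def2-SVP in the gas phase. The last pair of levels opens with a -28.9 kcal/mol reaction energy between the separate, relaxed molecules of the two sides, in electronic energy at ωB97M-V/def2-TZVP//B3LYP-D3(BJ)/def2-SVP in the gas phase. And you close the list with a -26.9 kcal/mol reaction energy between the separate, relaxed molecules of the two sides, in electronic energy at ωB97X-D/def2-TZVP//B3LYP-D3(BJ)/def2-SVP in the gas phase.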